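`C[S:8]CCCC#N.C1CC1[C:6](=[O:4])[O:3][OH:9]`

The question is how far the barrier of the step below differs from level to level when the structures stay the same.

In the sulfide, S8 carries a methyl group and a chain of three methylene groups that ends in a cyano group. In the peracid, C6 carries a cyclopropyl ring, a double bond to O4 and a single bond to O3; O3 is bound to O9, and O9 to H9. The reaction as drawn is `C[S:8]CCCC#N.C1CC1[C:6](=[O:4])[O:3][OH:9]>>C[S@:8](CCCC#N)=[O:9].C1CC1[C:6]([OH:4])=[O:3]`. S8-O9 forms, O9-O3 breaks, O9-H9 breaks and H9-O4 forms, all in the same step. On the product side as drawn, O3-C6 rises to a double bond and C6-O4 drops to a single bond. The step drawn here, read from left to right, is an oxidation of a sulfide or thiophene at sulfur by a peracid. The barrier is computed for the neutral sulfide and the neutral peracid in the gas phase, so it gives no rate, and this step alone does not show how a sulfide compares with its sulfoxide.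

The saddle point and the minima on both sides were optimised at B3LYP-D3(BJ)/def2-SVP, and every other level is a single point on those structures. How high is the barrier at the geometry's own level? What does each single point do to it? For the numbers that come, energies are given in electronic energy at B3LYP-D3(BJ)/def2-SVP in the gas phase and a barrier is counted from the separated molecules, unless something else is named.

Two of the other levels keep the basis set of the geometry's own level and two use another one, and the shifts are taken in that order. For the first of them, from B3LYP-D3(BJ)/def2-SVP to PBE0-D3(BJ)/def2-SVP//B3LYP-D3(BJ)/def2-SVP the barrier, counted from the separated molecules, rises by 4.1 kcal/mol; both barriers are in electronic energy in the gas phase. On the same basis set, from B3LYP-D3(BJ)/def2-SVP to ωB97X-D/def2-SVP//B3LYP-D3(BJ)/def2-SVP the barrier, counted from the separated molecules, rises by 10.7 kcal/mol; both barriers are in electronic energy in the gas phase. On the other basis set, from B3LYP-D3(BJ)/def2-SVP to ωB97X-D/6-311+G(d,p)//B3LYP-D3(BJ)/def2-SVP the barrier, counted from the separated molecules, rises by 9.7 kcal/mol; both barriers are in electronic energy in the gas phase. On that same basis set, from B3LYP-D3(BJ)/def2-SVP to M06-2X/6-311+G(d,p)//B3LYP-D3(BJ)/def2-SVP the barrier, counted from the separated molecules, rises by 13.0 kcal/mol; both barriers are in electronic energy in the gas phase.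

What are the barriers themselves, level by level? The calculation starts from a barrier of 2.7 kcal/mol at B3LYP-D3(BJ)/def2-SVP in the gas phase, in electronic energy, above the separated molecules. The first single point brings a barrier of 6.8 kcal/mol at PBE0-D3(BJ)/def2-SVP//B3LYP-D3(BJ)/def2-SVP in the gas phase, in electronic energy, above the separated molecules. Next stands a barrier of 13.4 kcal/mol at ωB97X-D/def2-SVP//B3LYP-D3(BJ)/def2-SVP in the gas phase, in electronic energy, above the separated molecules. The third single point brings a barrier of 12.4 kcal/mol at ωB97X-D/6-311+G(d,p)//B3LYP-D3(BJ)/def2-SVP in the gas phase, in electronic energy, above the separated molecules. Last comes a barrier of 15.7 kcal/mol at M06-2X/6-311+G(d,p)//B3LYP-D3(BJ)/def2-SVP in the gas phase, in electronic energy, above the separated molecules.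

What remains is the energy of the whole step, from the two molecules on the left to the two on the right, taken in the same order of levels. The computed value to begin with is a -30.7 kcal/mol reaction energy at B3LYP-D3(BJ)/def2-SVP in the gas phase, in electronic energy, between the separate, relaxed molecules of the two sides. Then comes a -31.3 kcal/mol reaction energy at PBE0-D3(BJ)/def2-SVP//B3LYP-D3(BJ)/def2-SVP in the gas phase, in electronic energy, between the separate, relaxed molecules of the two sides. Next stands a -30.7 kcal/mol reaction energy at ωB97X-D/def2-SVP//B3LYP-D3(BJ)/def2-SVP in the gas phase, in electronic energy, between the separate, relaxed molecules of the two sides. The third single point brings a -34.2 kcal/mol reaction energy at ωB97X-D/6-311+G(d,p)//B3LYP-D3(BJ)/def2-SVP in the gas phase, in electronic energy, between the separate, relaxed molecules of the two sides. The last of them is a -33.7 kcal/mol reaction energy at M06-2X/6-311+G(d,p)//B3LYP-D3(BJ)/def2-SVP in the gas phase, in electronic energy, between the separate, relaxed molecules of the two sides. Outside that comparison, ωB97M-V/def2-TZVP, which benchmarks usually find more accurate, gives this step a reaction energy of -43.6 kcal/mol on the same geometries.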